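The bonds to be made and broken are read off `COC(=O)[N-:2]/[N+:4](C)=[N:1]/C.O=[N+]([O-])[CH:3]=[CH2:9]>>COC(=O)[N:2]1[N:4](C)[N:1](C)[CH2:9][C@@H:3]1[N+](=O)[O-]`: N1-C9 and N2-C3 form, and no bond is drawn as breaking. As drawn, from left to right, this step is a 1,3-dipolar cycloaddition of an azimine to an alkene. The azimine is a chain of three nitrogen atoms, N2, N4 and N1. N2, at one end of the chain, has a formal negative charge and bears a methoxycarbonyl group. N4, in the middle, has a formal positive charge and bears a methyl group. N1, at the other end, bears a second methyl group and is joined to N4 by a double bond. The alkene is nitroethene: C3 bears the nitro group and one hydrogen, and C9 is the methylene end. The product side holds a single molecule, a saturated triazolidine, whose five-membered ring runs N2, N4, N1, C9, C3. N1-N4 drops to a single bond, and C9-C3 drops to a single bond. The formal charges on N2 and N4 are gone. C3 now has four different groups and is a stereocentre, drawn with one configuration. Electronic energies in the gas phase are used throughout; reaction energies are differences between the separate, relaxed molecules of the two sides; one set of geometries, optimised at B3LYP-D3(BJ)/def2-SVP, serves both levels. The reaction energy of this step is -49.8 kcal/mol at B3LYP-D3(BJ)/def2-SVP, -40.0 kcal/mol at B3LYP-D3(BJ)/def2-TZVP; the shift is +9.8 kcal/mol. Within the class, over 232 counted steps, the shift has its median at +10.0 kcal/mol; +8.5 kcal/mol to +11.5 kcal/mol holds eight of ten; this step, one of those counted, lies inside that span. For a further step of this class, the estimate of the reaction energy at B3LYP-D3(BJ)/def2-TZVP is the value at B3LYP-D3(BJ)/def2-SVP plus 10.0 kcal/mol, with a margin of 1.5 kcal/mol (how far the span above reaches from its median); it is the shift's spread that the margin measures: how near either level comes to the true value is another matter. Worked on this step, -49.8 kcal/mol plus 10.0 kcal/mol makes -39.8 kcal/mol; at B3LYP-D3(BJ)/def2-TZVP the calculation gives -40.0 kcal/mol; 0.2 kcal/mol apart, inside the margin. This step's reaction energy is better taken from ωB97M-V/def2-TZVP, which on the same geometries gives -51.6 kcal/mol.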